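The forecaster could see the structures, the bonds that change, the level, the medium and what was asked, and it could see no number from the calculation. The step as drawn is `c1cc(c2c(N(C[N:7]3CCCCC3)C(C2=O)=O)c1)Br.[CH2:6](C=C)[Br:8]>>C1[N+:7](CCCC1)([CH2:6]C=C)CN1c2c(c(ccc2)Br)C(C1=O)=O.[Br-:8]`. The change drawn is a displacement of halide from an alkyl halide by a tertiary amine. N7 sits in a six-membered ring and carries three carbons. C6 carries Br8 and a vinyl group. The bond N7-C6 forms and the bond C6-Br8 breaks. In the products N7 bears a formal positive charge and Br8 is bromide.

The forecaster reasoned that two neutral molecules would give an ion pair here. It thought the transition state would have to pay for separating charge. The forecaster argued that the carbonyl-bearing side chain on N7 would weaken the nitrogen as a nucleophile. It judged that the size of that side chain would add to the barrier as well. The forecaster thought C6 would be open to attack and that the vinyl group would help the transition state. It expected bromide to be a good leaving group. The forecaster reasoned that bringing two molecules together would cost free energy on top of the electronic barrier. It expected C6-Br8 to be clearly stretched at the transition state and N7-C6 to be partly formed.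

Both geometries and energies stem from OrbMol v2, a neural network potential. The scale is gas-phase free energy (298 K and 1 atm, Grimme's treatment of low modes), from the separate molecules, where nothing else is named.

How high is the climb for the substrate and the allyl bromide? The calculation arrives at a barrier of 37.5 kcal/mol. The blind forecast of 29.0 kcal/mol for the barrier came out 8.5 kcal/mol too low. One initial conformer lies behind the barrier.

Now the two changing bonds. GFN2-xTB yielded both the charges and the Wiberg bond orders. The saddle point shows a bond order of 0.34 for N7-C6 in the transition state and a bond order of 0.44 for C6-Br8.

Lengths come next. For the new bond, the optimised structures give an N7-C6 separation of 2.01 Å in the transition state, set beside N7-C6 of length 1.52 Å at the product end. The blind forecast of 2.08 Å for N7-C6 at the transition state turned out 0.07 Å too long. For the bond to bromine, the calculation returns C6-Br8 at 1.96 Å in the path's first minimum, set beside a C6-Br8 separation of 2.57 Å at the transition state. The forecast of 2.50 Å for C6-Br8 ended up 0.07 Å too short. The potential imitates ωB97M-V with def2-TZVPD.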